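`c1ccc([C:4]#[N+:6][CH2-:3])cc1.[CH2:8]=[O:9]>>c1ccc([C:4]2=[N:6][CH2:3][O:9][CH2:8]2)cc1`

`[CH:4]#[N+:6][CH2-:3].[CH2:8]=[O:9]>>[CH:4]1=[N:6][CH2:3][O:9][CH2:8]1`

Taken from left to right as drawn, each of the two reactions is a 1,3-dipolar cycloaddition of a nitrile ylide to a carbonyl group.

The single change between the two structures is the group on C4: a phenyl ring in the phenyl member, a hydrogen atom in the hydrogen member. In each member the left-hand side holds two molecules, a nitrile ylide and formaldehyde. The ylide is a chain of C4, N6 and C3, with a carbon-nitrogen triple bond between C4 and N6, a positive formal charge on N6 and a negative formal charge on the methylene end C3. Formaldehyde carries C8 doubly bonded to O9. The right-hand side holds one molecule, a five-membered ring of C4, N6, C3, O9 and C8. Two bonds are new there: C4-C8 forms and C3-O9 forms. C8-O9 drops to a single bond, the triple bond of the ylide appears as a carbon-nitrogen double bond, and both formal charges are gone. On the left-hand side the changed group stands on C4, the terminal carbon of the ylide; on the right-hand side it stands on C4 as a ring atom. In both members it sits directly on an atom whose bonds change, at one end of C4-C8, and one atom removed from C3-O9 in the ring.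

Two reaction energies within 1.0 kcal/mol of each other are too close to call; otherwise the more negative one is named as the lower; either member's reaction energy is a difference between the separate, relaxed molecules of the two sides: right-hand side less left-hand side; what is compared throughout is the electronic reaction energy in the gas phase; structures are not part of the comparison: reactants and products are those optimised at B3LYP-D3(BJ)/def2-SVP for both levels. At B3LYP/def2-SVP the reaction energy of the phenyl member is -57.2 kcal/mol and that of the hydrogen member -56.3 kcal/mol: a difference of 0.9 kcal/mol, too close to call. For the reaction energy at B3LYP-D3(BJ)/def2-SVP the calculation returns -61.5 kcal/mol for the phenyl member and -59.4 kcal/mol for the hydrogen member; the two differ by 2.1 kcal/mol, with the phenyl member the lower. Subtracting the phenyl member's reaction energy from the hydrogen member's gives the energy of a formal exchange: the hydrogen member's reaction forwards, the phenyl member's backwards. As the level changes, the phenyl member's reaction energy shifts by -4.3 kcal/mol, the hydrogen member's by -3.1 kcal/mol; the difference was +0.9 kcal/mol and becomes +2.1 kcal/mol: a change of 1.2 kcal/mol. For this class the count runs over 35 pairs, which draw on 33 reactions: the median shift of a reaction energy is 6.3 kcal/mol in size, the median change of a difference 1.7 kcal/mol; eight in ten differences change by 2.2 kcal/mol or less; a lower member can be named at B3LYP/def2-SVP in 18 pairs: at B3LYP-D3(BJ)/def2-SVP the same member is lower in 11, the other in 2, and the call is too close in 5; the pairs counted for the class include this pair. If a further pair from the class is to be judged, carry the difference at B3LYP/def2-SVP over unchanged; eight times out of ten the difference at B3LYP-D3(BJ)/def2-SVP lies within 2.2 kcal/mol of that; of the 18 ranked pairs the ranking survives in 11; single reaction energies are shifted at least twice as much, 6.3 kcal/mol against 1.7 kcal/mol in the median; the 2.2 kcal/mol reflects how the differences scatter, not how accurate either level is. For this pair the rule is off by 1.2 kcal/mol, a miss within the 2.2 kcal/mol that covers eight pairs in ten; at B3LYP/def2-SVP no lower member can be named, while at B3LYP-D3(BJ)/def2-SVP the phenyl member lies lower.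

How often such an estimate holds was counted on some computed cases of the class; for further cases it may hold less often.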